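Look at the drawing of `COC[C:9]1=[CH:3][CH2:2][N:4]=[N:6][C@H:7]1C`: a methyl group sits on C7, which also carries one hydrogen and is bonded to N6, and a methoxymethyl group sits on C9, the ring neighbour of C7. C9 is joined by a double bond to C3, C3 carries one hydrogen, and C2 is a plain methylene between C3 and N4. N4 and N6 are the two doubly bonded nitrogens. Counted round, the ring has six members, four carbons and two nitrogens. With the reacting atoms labelled, it reads `COC[C:9]1=[CH:3][CH2:2][N:4]=[N:6][C@H:7]1C`.

Both routes from this ring have the same bond changes, written for the E-alkene case as `COC[C:9]1=[CH:3][CH2:2][N:4]=[N:6][C@H:7]1C>>COC/[C:9]([CH:3]=[CH2:2])=[CH:7]/C.[N:4]#[N:6]`. C2-N4 and C7-N6 break, and N4 and N6 leave as dinitrogen. C2-C3 rises to a double bond, C9-C7 rises to a double bond, N4-N6 rises to a triple bond, and C3-C9 drops to a single bond. What remains is a diene with the methoxymethyl group on C9 and the methyl group on C7. The fork lies in the geometry about the new double bond between C9 and C7: one route gives the E-alkene `C=C/C(=C\C)COC`, the other the Z-alkene `C=C/C(=C/C)COC`. The two routes go by those names here, the E-alkene path and the Z-alkene path.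

What could be expected from the drawing alone? The forecaster reasoned that on the Z-alkene path the methyl on C7 would stand almost eclipsed with the methoxymethyl group on C9. It reasoned that this contact would last through the transition state and into the product. The forecaster expected a milder contact on the E-alkene path, with the methyl leaning toward a hydrogen on C2. It thought that those two would still lie apart in a transition state close to the reactant. The forecaster expected that the E-alkene path would have the lower barrier, and it guessed a figure for the gap between the two.

What follows is electronic energy at ωB97M-V/def2-TZVP on geometries from B3LYP-D3(BJ)/def2-SVP in the gas phase wherever nothing else is named, with each barrier counted from the reactant at its lowest located minimum. The blind forecast that the E-alkene path would have the lower barrier does not hold: the barrier in electronic energy above the reactant at its lowest located minimum at ωB97M-V/def2-TZVP//B3LYP-D3(BJ)/def2-SVP in the gas phase on the Z-alkene path, 11.9 kcal/mol, is lower than that on the E-alkene path, 16.7 kcal/mol. On the size of the split, the blind forecast of 1.5 kcal/mol for the gap by which the E-alkene path would lie below the other, both barriers taken in electronic energy above the reactant at its lowest located minimum at ωB97M-V/def2-TZVP//B3LYP-D3(BJ)/def2-SVP in the gas phase, came out 6.3 kcal/mol too large.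

The Z-alkene path is favoured over the E-alkene path, of the paths computed. Put as one gap between the two saddle points, the barrier in electronic energy above the reactant at its lowest located minimum at ωB97M-V/def2-TZVP//B3LYP-D3(BJ)/def2-SVP in the gas phase of the Z-alkene path lies 4.8 kcal/mol below that of the E-alkene path.

Where do the two saddle points part company? Both involve the same two bonds to nitrogen, with C2 and C7 at the carbon ends and N4 and N6 at the nitrogen ends. The bond orders are of Wiberg's kind, in the IAO basis and the charges are IAO charges, at B3LYP-D3(BJ)/def2-SVP. Across these atoms and bonds, the two paths are about the same in the share of its change in bond order that C7-N6 has made, the charge on C2, the charge on C7, the charge on N6 and the charge on N4, all at the transition state. On C2-N4, the share of its change in bond order that C2-N4 has made at the E-alkene transition state, 44%, is larger than that at the Z-alkene transition state, 38%. Within the Z-alkene saddle point, at the Z-alkene transition state, C7-N6 and C2-N4 are about equally far along.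

Now the other end of the reaction, the separated products. Each path delivers a diene and dinitrogen, and the two dienes differ in the arrangement about one double bond. The reaction energy in electronic energy between the separate, relaxed molecules of the two sides at ωB97M-V/def2-TZVP//B3LYP-D3(BJ)/def2-SVP in the gas phase on the E-alkene path, -34.9 kcal/mol, and that on the Z-alkene path, -34.8 kcal/mol, are about the same.

One more pair of barriers comes from the method used for the geometries. Here, the barrier in electronic energy above the reactant at its lowest located minimum at B3LYP-D3(BJ)/def2-SVP in the gas phase on the E-alkene path, 13.2 kcal/mol, is higher than that on the Z-alkene path, 8.4 kcal/mol.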